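Look first at what sits on the reacting atoms in the step as drawn: `C[CH:2]=[N+:6]=[N-:7].c1ccc(N=[C:9]=[S:8])cc1>>C[C@@H:2]1[N:6]=[N:7][S:8]/[C:9]1=N\c1ccccc1`. C2 carries a methyl group and one hydrogen, and its neighbour N6 is joined to the end nitrogen N7. As drawn, N6 has the formal positive charge and N7 the formal negative one. C9 is double-bonded to S8 and to the nitrogen that bears the phenyl ring. What must change to reach the product? C2-C9 forms, N7-S8 forms, C2-N6 drops to a single bond and C9-S8 drops to a single bond. The product ring holds five atoms: C2, N6, N7, S8 and C9.

The step drawn here, read from left to right, is a 1,3-dipolar cycloaddition of a diazo compound to an isothiocyanate.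

Before trusting any barrier, a sceptic asks where its structures come from. The saddle point and the minima on both sides were optimised at B3LYP-D3(BJ)/def2-SVP, and every other level is a single point on those geometries. Three questions stay open. How high is the barrier at each level? What reaction energy does each level give? How far does each other level stand from the level of the geometry?

For the energies, the level is B3LYP-D3(BJ)/def2-SVP in the gas phase, the energies are given in electronic energy and a barrier is counted from the separated molecules, unless something else is named. The saddle point carries a barrier of 9.6 kcal/mol at B3LYP-D3(BJ)/def2-SVP in the gas phase, in electronic energy, above the separated molecules. A single point with another basis set gives a barrier of 7.7 kcal/mol at B3LYP-D3(BJ)/6-31G(d)//B3LYP-D3(BJ)/def2-SVP in the gas phase, in electronic energy, above the separated molecules. A third basis set gives a barrier of 11.3 kcal/mol at B3LYP-D3(BJ)/def2-TZVP//B3LYP-D3(BJ)/def2-SVP in the gas phase, in electronic energy, above the separated molecules.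

What about the step as a whole? The calculation has a -14.0 kcal/mol reaction energy at B3LYP-D3(BJ)/def2-SVP in the gas phase, in electronic energy, between the separate, relaxed molecules of the two sides. The second basis set brings a -18.8 kcal/mol reaction energy at B3LYP-D3(BJ)/6-31G(d)//B3LYP-D3(BJ)/def2-SVP in the gas phase, in electronic energy, between the separate, relaxed molecules of the two sides. The third brings a -13.6 kcal/mol reaction energy at B3LYP-D3(BJ)/def2-TZVP//B3LYP-D3(BJ)/def2-SVP in the gas phase, in electronic energy, between the separate, relaxed molecules of the two sides.

Now the last question, taken level by level, for the barrier. Set against B3LYP-D3(BJ)/def2-SVP, B3LYP-D3(BJ)/6-31G(d)//B3LYP-D3(BJ)/def2-SVP lowers the barrier, counted from the separated molecules, by 1.9 kcal/mol; both barriers are in electronic energy in the gas phase. And for the remaining level? Set against B3LYP-D3(BJ)/def2-SVP, B3LYP-D3(BJ)/def2-TZVP//B3LYP-D3(BJ)/def2-SVP raises the barrier, counted from the separated molecules, by 1.7 kcal/mol; both barriers are in electronic energy in the gas phase. Outside that comparison, for steps of this kind the more reliable ωB97M-V/def2-TZVP puts the reaction energy about 8 kcal/mol lower than B3LYP-D3(BJ)/def2-TZVP does, which would make it about -22 kcal/mol for this step.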